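`C/[CH:5]=[CH:7]/[CH2:9][B-:6](F)(F)[N+:4](C(F)F)=[CH2:8]`

Six atoms, C5, C7, C9, B6, N4 and C8, form the ring in which the bonds change at the saddle point, and that ring has a boat shape. As drawn, the step runs `C/[CH:5]=[CH:7]/[CH2:9][B-:6](F)(F)[N+:4](C(F)F)=[CH2:8]>>C[C@@H:5]([CH2:8][N:4](C(F)F)[B:6](F)F)[CH:7]=[CH2:9]`. As drawn, from left to right, this step is a transfer of the allyl group from boron to the imine carbon within the adduct of an allylborane with an imine, over a ring of six, giving an aminoborane.

Take the left side the way a chemist draws it. B6 carries two fluorines, N4 and the chain through C9, and it bears the formal negative charge. N4 bears the formal positive charge, carries the difluoromethyl group and is double bonded to the methylene carbon C8. Along the chain, C9 is joined to C7, C7 is double bonded to C5, and C5 carries a methyl group.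

Now read across to the right side. C5-C8 forms and C9-B6 breaks. C7-C9 rises to a double bond at the end of the chain. C5-C7 drops to a single bond, and N4-C8 drops to a single bond. In the product C5 is joined to the methyl group, C7 and C8, while N4 is joined to C8, the difluoromethyl group and B6, and both formal charges are gone.

The open questions are plain. How high is the saddle point above the reactant, and how much does that figure differ from level to level? And how much energy lies between reactant and product?

The saddle point and the minima on both sides were optimised at B3LYP-D3(BJ)/def2-SVP, and each other level is a single point on those geometries. Unless the sentence names something else, read every energy as electronic energy at B3LYP-D3(BJ)/def2-SVP in the gas phase and every barrier as measured from the reactant at its lowest located minimum. The calculation gives a 4.6 kcal/mol barrier in electronic energy above the reactant at its lowest located minimum at B3LYP-D3(BJ)/def2-SVP in the gas phase. Changing the basis set brings a 5.9 kcal/mol barrier in electronic energy above the reactant at its lowest located minimum at B3LYP-D3(BJ)/def2-TZVP//B3LYP-D3(BJ)/def2-SVP in the gas phase. Changing functional and basis set both leads to a 7.0 kcal/mol barrier in electronic energy above the reactant at its lowest located minimum at M06-2X/6-311+G(d,p)//B3LYP-D3(BJ)/def2-SVP in the gas phase.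

Now the whole step, from reactant to product. Its starting figure is a reaction energy of -32.3 kcal/mol in electronic energy between the reactant and the product, each at its lowest located minimum at B3LYP-D3(BJ)/def2-SVP in the gas phase. With the basis set changed, the step has a reaction energy of -32.1 kcal/mol in electronic energy between the reactant and the product, each at its lowest located minimum at B3LYP-D3(BJ)/def2-TZVP//B3LYP-D3(BJ)/def2-SVP in the gas phase. With functional and basis set both changed, it has a reaction energy of -33.4 kcal/mol in electronic energy between the reactant and the product, each at its lowest located minimum at M06-2X/6-311+G(d,p)//B3LYP-D3(BJ)/def2-SVP in the gas phase.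

Back to the barrier, and the shifts from one level to the next. Set against B3LYP-D3(BJ)/def2-SVP, B3LYP-D3(BJ)/def2-TZVP//B3LYP-D3(BJ)/def2-SVP raises the barrier, counted from the reactant at its lowest located minimum, by 1.3 kcal/mol; both barriers are in electronic energy in the gas phase. Set against B3LYP-D3(BJ)/def2-SVP, M06-2X/6-311+G(d,p)//B3LYP-D3(BJ)/def2-SVP raises the barrier, counted from the reactant at its lowest located minimum, by 2.4 kcal/mol; both barriers are in electronic energy in the gas phase.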